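The forecaster's first thought on seeing the structures was that this should be a four-centre addition, with a single bond handed across a double bond in one motion. The drawing itself is quickly read. The whole step is `C/[N:8]=[N:2]/C.O=[N:7][OH:3]>>C[N:8]([N:7]=O)[N:2](C)[OH:3]`. In the azo compound `C/[N:8]=[N:2]/C` two nitrogens, each carrying a methyl group, are joined by a double bond. In `O=[N:7][OH:3]` a hydroxyl oxygen is attached to a nitroso nitrogen. On the way to `C[N:2]([OH:3])[N:8](C)[N:7]=O`, N8-N7 forms and N2-O3 forms, while O3-N7 breaks. N2-N8 drops to a single bond. The hydroxyl group ends up on one azo nitrogen and the nitroso group on the other.

The forecaster reasoned that such an exchange would suffer from poor orbital overlap in a tight ring of reacting atoms. It thought the methyl groups and the nitrogen lone pairs would give no strong polar help. The forecaster argued that the bond between the hydroxyl oxygen and the nitroso nitrogen should be cheap to break, so that the cost of the breaking part would be eased. From all this it expected a barrier in the range it thought usual for four-centre exchanges of this type.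

On geometry, the forecaster pictured the oxygen as the attacking end, and it expected the nitroso nitrogen to come in afterwards. The new bond to oxygen should therefore be the tighter of the two new contacts, in the forecaster's view. Both were expected to be stretched beyond their final values yet within bonding range. The forecaster assumed that the step would change the energy hardly at all, and it thought the ring would be roughly midway to closure. From this the forecaster concluded that the saddle point would sit in the middle of the path.

Now to the computed structure, with names settled beforehand: partner A is `O=[N:7][OH:3]`, which bears O3 and N7, and partner B is `C/[N:8]=[N:2]/C`, which bears N2 and N8. At the saddle point the reacting atoms form a ring of four atoms. The nitrogen-nitrogen contact comes out with an N8-N7 distance of 1.90 Å at the transition state, against an N8-N7 distance of 1.34 Å at the product end of the path. The blind forecast of 2.05 Å for N8-N7 at the transition state came out 0.15 Å too long, which counts as a hit. For the oxygen end, the optimised geometry has an N2-O3 distance of 1.98 Å, on its way to an N2-O3 distance of 1.44 Å at the product end of the path. On that contact, the blind forecast of 1.95 Å for N2-O3 at the transition state came out 0.03 Å too short, which counts as a hit. Even so, the guess that the new bond to oxygen would be the tighter contact did not hold, as N8-N7 is the shorter at the transition state. The bond being given up shows an O3-N7 distance of 2.15 Å, and it began with an O3-N7 distance of 1.37 Å at the reactant end of the path.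

How far has each bond come? A word on the measure: the bond orders are of Wiberg's kind, in the IAO basis, at B3LYP-D3(BJ)/def2-SVP. By that count, N8-N7 stands at 40% of its change in bond order at the transition state, and N2-O3 stands at 37% of its change in bond order. For the breaking bond, O3-N7 stands at 69% of its change in bond order. Over the set, on average the three forming and breaking bonds stand at 48% of their change in bond order. As to where the saddle point lies on the path, the blind forecast that the transition state would be central holds: the transition state is central.

That leaves the height of the climb, and the convention needs saying once: barriers are counted from the separated molecules; unless something else is named they are given in electronic energy, in the gas phase, at ωB97M-V/def2-TZVP//B3LYP-D3(BJ)/def2-SVP. Where does the cost sit? At the level of the geometry, the 41.6 kcal/mol of electronic energy to distort partner A, the 3.9 kcal/mol of electronic energy to distort partner B and the electronic interaction energy of -4.3 kcal/mol between them add up to the barrier of 41.2 kcal/mol in electronic energy above the separated molecules at B3LYP-D3(BJ)/def2-SVP in the gas phase. With the more refined energy the calculation gives a barrier of 54.7 kcal/mol in electronic energy above the separated molecules at ωB97M-V/def2-TZVP//B3LYP-D3(BJ)/def2-SVP in the gas phase. Set against that figure, the blind forecast of 35.0 kcal/mol for the barrier in electronic energy above the separated molecules at ωB97M-V/def2-TZVP//B3LYP-D3(BJ)/def2-SVP in the gas phase came out 19.7 kcal/mol too low.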